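The groups around the reacting atoms can be read straight from the reaction as drawn: `c1csc([C:1]#[N+:7][O-:5])c1.COC[C:4](C)=[S:6]>>COC[C@:4]1(C)[O:5][N:7]=[C:1](c2cccs2)[S:6]1`. In the left-hand partner, C1 carries a thiophene ring, attached through the ring carbon next to sulfur, and C1 is bonded to N7, which carries O5. N7 has a formal positive charge and O5 a formal negative one. In the other partner, C4 carries a methyl group and a methoxymethyl group and is double-bonded to S6. As drawn, from left to right, this step is a 1,3-dipolar cycloaddition of a nitrile oxide to a thiocarbonyl group. C1-S6 and O5-C4 are the new bonds, C1-N7 drops from a triple to a double bond, and S6-C4 drops to a single bond. A ring of five atoms closes, holding C1, N7, O5, C4 and S6.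

How high is the pass between these two partners and that ring? And when a chemist planning this reaction asks for the barrier, which number is meant, given that one saddle point can be quoted in several ways?

What follows is electronic energy at ωB97M-V/def2-TZVP on geometries from B3LYP-D3(BJ)/def2-SVP in the gas phase, with each barrier counted from the separated molecules, wherever nothing else is named. The saddle point of this step has a barrier that comes to 3.6 kcal/mol above the separated molecules, in electronic energy at ωB97M-V/def2-TZVP//B3LYP-D3(BJ)/def2-SVP in the gas phase. The next kind of energy brings a barrier that comes to 4.2 kcal/mol above the separated molecules, in electronic energy with zero-point energy at ωB97M-V/def2-TZVP//B3LYP-D3(BJ)/def2-SVP in the gas phase. Then comes a barrier that comes to 4.0 kcal/mol above the separated molecules, in enthalpy at ωB97M-V/def2-TZVP//B3LYP-D3(BJ)/def2-SVP in the gas phase. Free energy is the next stop on the list, with a barrier that comes to 16.6 kcal/mol above the separated molecules, in free energy (harmonic, 1 atm) at ωB97M-V/def2-TZVP//B3LYP-D3(BJ)/def2-SVP in the gas phase. For comparison on the geometry method, going from electronic energy to free energy (harmonic, 1 atm) at B3LYP-D3(BJ)/def2-SVP in the gas phase raises the barrier, counted from the separated molecules, by 13.0 kcal/mol.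

The soft vibrations get their own treatment. The scheme after Grimme gives each vibration an entropy between that of a harmonic oscillator and that of a free rotor, closer to the rotor the softer the vibration, and it leaves zero-point energy and enthalpy harmonic. This treatment brings a barrier that comes to 17.8 kcal/mol above the separated molecules, in free energy (low modes after Grimme, 1 atm) at ωB97M-V/def2-TZVP//B3LYP-D3(BJ)/def2-SVP in the gas phase.

The standard state is the remaining choice. With harmonic modes, the calculation has a barrier that comes to 14.7 kcal/mol above the separated molecules, in free energy (harmonic, 1 M) at ωB97M-V/def2-TZVP//B3LYP-D3(BJ)/def2-SVP in the gas phase. With the soft vibrations treated as above, the same saddle point shows a barrier that comes to 15.9 kcal/mol above the separated molecules, in free energy (low modes after Grimme, 1 M) at ωB97M-V/def2-TZVP//B3LYP-D3(BJ)/def2-SVP in the gas phase.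

Where does the step lead once the ring has closed? The step delivers a -41.8 kcal/mol reaction energy between the minima at the two ends of the path, in electronic energy at ωB97M-V/def2-TZVP//B3LYP-D3(BJ)/def2-SVP in the gas phase. The calculation also records a -31.7 kcal/mol reaction energy between the minima at the two ends of the path, in electronic energy at B3LYP-D3(BJ)/def2-SVP in the gas phase.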